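Start with what the drawing allows. In the ketene `O=[C:2]=[CH:9]Br`, C2 carries the oxygen of the cumulated unit, and its neighbour C9 carries one bromine and one hydrogen. In the aldehyde `COC[CH:3]=[O:8]`, C3 is doubly bonded to O8 and carries a hydrogen and a methoxymethyl group, whose ether oxygen stands one carbon away from C3. The product `COC[C@@H:3]1[O:8][C:2](=O)[C@@H:9]1Br` is a four-membered ring. What must change can also be read off: two bonds form, C9-C3 and C2-O8, while C9-C2 drops to a single bond, and C3-O8 drops to a single bond as well. What the drawing leaves open is the sequence of these events and their price.

The forecaster reasoned that C2 would be strongly electrophilic, and it thought the bromine on C9 would sharpen that electrophilicity. O8 should be the nucleophilic end of its carbonyl group, so attack of O8 on C2 should come first. Only then would C9 swing round to bond to C3. The forecaster concluded that C2-O8 would change before C9-C3, and it expected a path in two stages through one saddle point. The forecaster thought the aldehyde oxygen would be a poor nucleophile, and it reasoned that the oxygen attack would define the barrier. A sluggish reaction would follow from that, with no acid present to activate the ketene. The forecaster pictured the first bond as well on its way and the second as scarcely begun at the saddle point, and it judged that the transition state would be central.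

Those are expectations; what does the calculation say? Two conventions are needed before any number can be weighed. Unless something else is named, an energy here is an electronic energy at B3LYP-D3(BJ)/def2-SVP in the gas phase, and a barrier is counted from the complex of the two partners. By bond order is meant the Wiberg bond order in the IAO basis, by charge the IAO charge.

The two contacts to watch are C9-C3 and C2-O8. 3% into the stretch of the path in which the bonds change, the electronic energy at B3LYP-D3(BJ)/def2-SVP in the gas phase stands at 11.5 kcal/mol above the complex of the two partners; C9-C3 is 2.59 Å long (bond order 0.05), C2-O8 is 2.24 Å long (0.08).

How high does the path go, then? The climb to the saddle point comes out as a barrier of 20.3 kcal/mol in electronic energy above the complex of the two partners at B3LYP-D3(BJ)/def2-SVP in the gas phase. A check beside it brings a barrier of 22.9 kcal/mol in electronic energy above the complex of the two partners at ωB97M-V/def2-TZVP//B3LYP-D3(BJ)/def2-SVP in the gas phase. As for the height, the blind forecast of 27.0 kcal/mol for the barrier in electronic energy above the complex of the two partners at B3LYP-D3(BJ)/def2-SVP in the gas phase came out 6.7 kcal/mol too high.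

Where on the stretch does this saddle point lie? The transition state comes at 27% of the stretch of the path in which the bonds change. The blind forecast that the transition state would be central does not hold: judged by how far the bond changes have come, the transition state is early.

Do the two new bonds move in step? Each has its own midpoint on the stretch. C2-O8 is half changed at 32% of the stretch of the path in which the bonds change, and C9-C3 is half changed at 37% of that stretch. The blind forecast that C2-O8 would change before C9-C3 along the path stays open: the calculation does not settle it.

What remains is the product side of the saddle point, where the same two contacts can be inspected again. 74% into the stretch of the path in which the bonds change, the electronic energy at B3LYP-D3(BJ)/def2-SVP in the gas phase stands at 5.0 kcal/mol below the complex of the two partners; C9-C3 is 1.66 Å long (bond order 0.91), C2-O8 is 1.40 Å long (0.95).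

Does the path pause anywhere on its way down? The blind forecast that the path would run in two stages does not hold: the path has a single stage.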